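Read the groups off the structures in `O=C(C(F)(F)F)[C:6]#[N+:5][S-:1].C1C[C:3](=[O:8])C1>>O=C(C(F)(F)F)[C:6]1=[N:5][S:1][O:8][C:3]12CCC2`. C6 carries a carbonyl group, and that carbonyl group bears a trifluoromethyl group. C6 is joined to N5, which has the positive formal charge, and N5 is joined to S1, which has the negative one. In the other partner, C3 is the carbonyl carbon of a four-membered ring, and O8 is its oxygen.

C6-C3 and S1-O8 are the two new bonds, so C6, N5, S1, O8 and C3 close a five-membered ring. C3-O8 drops to a single bond. C6-N5 is drawn triple on the left and double on the right. C3 then belongs to both rings. The step drawn here, read from left to right, is a 1,3-dipolar cycloaddition of a nitrile sulfide to a carbonyl group. This way round is one of two ways in which these two partners could add; calculation alone does not settle which way such partners take in an experiment.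

Where do the structures of the path come from? The saddle point and the minima on both sides were optimised at B3LYP-D3(BJ)/def2-SVP, in gas phase, and every other level below is a single point on those geometries. That leaves two questions open: how high is the barrier at this starting level, and how far does the number differ from level to level?

The starting level settles the first question. For the energies, unless something else is named, barriers are counted from the separated molecules and given in electronic energy, in the gas phase, at B3LYP-D3(BJ)/def2-SVP. The calculation finds a barrier of 13.7 kcal/mol at B3LYP-D3(BJ)/def2-SVP in the gas phase, in electronic energy, above the separated molecules. Beside it stands a -19.9 kcal/mol reaction energy at B3LYP-D3(BJ)/def2-SVP in the gas phase, in electronic energy, between the separate, relaxed molecules of the two sides.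

What does B3LYP-D3(BJ)/6-31G(d) make of the same structures? The step now carries a barrier of 13.6 kcal/mol at B3LYP-D3(BJ)/6-31G(d)//B3LYP-D3(BJ)/def2-SVP in the gas phase, in electronic energy, above the separated molecules. Next comes a -20.9 kcal/mol reaction energy at B3LYP-D3(BJ)/6-31G(d)//B3LYP-D3(BJ)/def2-SVP in the gas phase, in electronic energy, between the separate, relaxed molecules of the two sides. Set against B3LYP-D3(BJ)/def2-SVP, B3LYP-D3(BJ)/6-31G(d)//B3LYP-D3(BJ)/def2-SVP moves the barrier, counted from the separated molecules, by 0.1 kcal/mol: the two values count as about the same; both barriers are in electronic energy in the gas phase.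

Then the saddle point comes out with a barrier of 17.3 kcal/mol at M06-2X/6-31G(d)//B3LYP-D3(BJ)/def2-SVP in the gas phase, in electronic energy, above the separated molecules. For the whole step there is a -27.7 kcal/mol reaction energy at M06-2X/6-31G(d)//B3LYP-D3(BJ)/def2-SVP in the gas phase, in electronic energy, between the separate, relaxed molecules of the two sides. Set against B3LYP-D3(BJ)/def2-SVP, M06-2X/6-31G(d)//B3LYP-D3(BJ)/def2-SVP raises the barrier, counted from the separated molecules, by 3.6 kcal/mol; both barriers are in electronic energy in the gas phase.

And with M06-2X/def2-TZVP? The same structures yield a barrier of 19.5 kcal/mol at M06-2X/def2-TZVP//B3LYP-D3(BJ)/def2-SVP in the gas phase, in electronic energy, above the separated molecules. The two sides stand at a -28.2 kcal/mol reaction energy at M06-2X/def2-TZVP//B3LYP-D3(BJ)/def2-SVP in the gas phase, in electronic energy, between the separate, relaxed molecules of the two sides. Set against B3LYP-D3(BJ)/def2-SVP, M06-2X/def2-TZVP//B3LYP-D3(BJ)/def2-SVP raises the barrier, counted from the separated molecules, by 5.8 kcal/mol; both barriers are in electronic energy in the gas phase.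

Next, the step has a barrier of 19.6 kcal/mol at ωB97X-D/6-311+G(d,p)//B3LYP-D3(BJ)/def2-SVP in the gas phase, in electronic energy, above the separated molecules. With it goes a -21.5 kcal/mol reaction energy at ωB97X-D/6-311+G(d,p)//B3LYP-D3(BJ)/def2-SVP in the gas phase, in electronic energy, between the separate, relaxed molecules of the two sides. Set against B3LYP-D3(BJ)/def2-SVP, ωB97X-D/6-311+G(d,p)//B3LYP-D3(BJ)/def2-SVP raises the barrier, counted from the separated molecules, by 5.9 kcal/mol; both barriers are in electronic energy in the gas phase.

Finally, the saddle point stands at a barrier of 20.7 kcal/mol at ωB97X-D/def2-TZVP//B3LYP-D3(BJ)/def2-SVP in the gas phase, in electronic energy, above the separated molecules. The step as a whole has a -26.0 kcal/mol reaction energy at ωB97X-D/def2-TZVP//B3LYP-D3(BJ)/def2-SVP in the gas phase, in electronic energy, between the separate, relaxed molecules of the two sides. Set against B3LYP-D3(BJ)/def2-SVP, ωB97X-D/def2-TZVP//B3LYP-D3(BJ)/def2-SVP raises the barrier, counted from the separated molecules, by 7.0 kcal/mol; both barriers are in electronic energy in the gas phase.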